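Question: how does `C[CH2:1][C@H:9]1C[C@H:8]1[CH2:6]O` expel a hydrogen molecule to give `C/C=C/C/C=C\O`, where along the path does the transition state lie, and how high is the barrier?

Start from the structures as drawn. The reactant is a cyclopropane with two side arms on neighbouring ring carbons. C9 carries an ethyl group, whose methylene carbon is C1, and C1 bears H1 and a methyl group. C8 carries a hydroxymethyl group, whose carbon is C6, and C6 bears H6 and the hydroxyl oxygen. The third ring carbon is an unlabelled methylene that links C9 and C8 and stays bonded to both. The labelled reaction is `C[CH2:1][C@H:9]1C[C@H:8]1[CH2:6]O>>C/[CH:1]=[CH:9]/C/[CH:8]=[CH:6]\O.[H][H]`.

Six atoms take part, and they make up the ring of the transition state: H1, C1, C9, C8, C6 and H6. C1-H1 breaks, C6-H6 breaks, and the ring bond C9-C8 breaks. H1-H6 forms and leaves as the hydrogen molecule. C1-C9 rises to a double bond and C8-C6 rises to a double bond, so the product is an open chain with two alkene units, one of them bearing the hydroxyl group.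

What would one expect from the structures alone? The forecaster reasoned that six electrons move round a closed loop, so the path should run through one saddle with no intermediate. It thought that expelling hydrogen from saturated carbon should be costly, and it expected the opening of the small ring and the oxygen next to the new double bond to ease the cost only in part. The forecaster argued that the hydrogens should move ahead of the carbon framework. It reasoned that the hydroxyl oxygen would assist the hydrogen on C6, so that the unassisted hydrogen on C1 would have to be pulled ahead of the ring bond. The forecaster judged that the transition state should come late, with the hydrogen molecule close to complete.

Two conventions are needed to follow the path. On energies, unless something else is named, an energy here is an electronic energy at B3LYP-D3(BJ)/def2-SVP in the gas phase, and a barrier is counted from the minimum at the reactant end of the path. On bonds, by bond order is meant the Wiberg bond order in the IAO basis.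

Look at the ring bond and the two hydrogens on the way up: at 25% of the stretch of the path in which the bonds change the electronic energy at B3LYP-D3(BJ)/def2-SVP in the gas phase is 39.2 kcal/mol above the minimum at the reactant end of the path, with H1-H6 at 1.52 Å (bond order 0.04), C1-H1 at 1.12 Å (0.88), C9-C8 at 2.02 Å (0.77), C6-H6 at 1.12 Å (0.87).

Where does the top of the path lie? The calculation gives the transition state lies at 56% of the stretch of the path in which the bonds change. The climb to it comes out as a barrier of 64.3 kcal/mol in electronic energy above the minimum at the reactant end of the path at B3LYP-D3(BJ)/def2-SVP in the gas phase. On the same geometries the calculation also gives a barrier of 72.1 kcal/mol in electronic energy above the minimum at the reactant end of the path at ωB97M-V/def2-TZVP//B3LYP-D3(BJ)/def2-SVP in the gas phase. On the height, the blind forecast of 60.0 kcal/mol for the barrier in electronic energy above the minimum at the reactant end of the path at B3LYP-D3(BJ)/def2-SVP in the gas phase came out 4.3 kcal/mol too low. On the place of the saddle, the blind forecast that the transition state would be late does not hold: judged by how far the bond changes have come, the transition state is central.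

Beyond the top, look at the distance between the two hydrogens and at what is left of their bonds to carbon: at 76% of the stretch of the path in which the bonds change the electronic energy at B3LYP-D3(BJ)/def2-SVP in the gas phase is 56.9 kcal/mol above the minimum at the reactant end of the path, with H1-H6 at 0.79 Å (bond order 0.80), C1-H1 at 1.74 Å (0.13), C9-C8 at 2.16 Å (0.15), C6-H6 at 1.78 Å (0.12).

Do the bonds change as a group or in sequence? For the two bonds from carbon to hydrogen the calculation finds that along the path C6-H6 and C1-H1 change together. On the sequence: the blind forecast that C1-H1 would change before C9-C8 along the path has the numbers leaning against it: they put C9-C8 ahead on the way up, though not by enough on every measure for a firm call, and beyond the top the two bond orders are about level. On the shape of the path, the forecast that the path would run in one stage holds: the path has a single stage.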